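A: In `CCOC(=O)[C:6](=[CH2:2])[CH2:5][N:4]=[N+:8]=[N-:9]`, C6 carries the ethyl ester group and is bonded to two further carbons. C2 is a methylene end, drawn double to C6. C5 is a methylene, drawn single to C6.

B: Now the azide group.

A: It hangs on C5 through N4, and the chain runs from N4 through N8 to N9. N8 carries the formal positive charge and N9 the formal negative one. C2 bears only its two hydrogens, and so does C5 apart from its bonds to N4 and C6.

B: Draw the step, with both sides labelled.

A: The step as drawn is `CCOC(=O)[C:6](=[CH2:2])[CH2:5][N:4]=[N+:8]=[N-:9]>>CCOC(=O)[C:6]([CH2:2][N:9]=[N+:8]=[N-:4])=[CH2:5]`. The step drawn here, read from left to right, is a [3,3]-sigmatropic shift of an allylic azide (Winstein rearrangement). The molecules on the two sides of this step are the same, though atoms have changed places: the step is degenerate.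

B: Read the bonds off the drawing.

A: N9-C2 forms and N4-C5 breaks. C5-C6 rises to a double bond and C6-C2 drops to a single bond. N4-N8 and N8-N9 are drawn double on both sides. On the right, N9 is the azide atom bonded to carbon, and N4 carries the formal negative charge. C5 is now the methylene end, and C2 holds the azide group. The ester group stays on C6 on both sides, with its ethyl group on the oxygen.

B: By what conventions do we read the energies and bond orders?

A: Unless the sentence names something else, read every energy as electronic energy at B3LYP-D3(BJ)/def2-SVP in the gas phase and every barrier as measured from the minimum at the reactant end of the path. The bond orders are of Wiberg's kind, in the IAO basis and the charges are IAO charges.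

B: What does the calculation give for N9-C2 and N4-C5 near the start of the stretch in which they change?

A: 3% into the stretch of the path in which the bonds change, the electronic energy at B3LYP-D3(BJ)/def2-SVP in the gas phase stands at 9.1 kcal/mol above the minimum at the reactant end of the path; N9-C2 is 2.60 Å long (bond order 0.05), N4-C5 is 1.53 Å long (0.88).

B: How high is the barrier?

A: The step has a barrier that comes to 24.9 kcal/mol in electronic energy above the minimum at the reactant end of the path at B3LYP-D3(BJ)/def2-SVP in the gas phase. Beside it stands a barrier that comes to 26.6 kcal/mol in electronic energy above the minimum at the reactant end of the path at ωB97M-V/def2-TZVP//B3LYP-D3(BJ)/def2-SVP in the gas phase.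

B: Where does the transition state lie?

A: 50% of the stretch of the path in which the bonds change lies before the transition state. Early or late is judged here by the bond orders: on average the two forming and breaking bonds have come 50% of their way at the transition state (early under 40%, late over 60%), which makes it central; the place on the way, in per cent of the stretch, is a second measure. The path runs in one stage.

B: Past the transition state, what do N9-C2 and N4-C5 show?

A: 76% into the stretch of the path in which the bonds change, the electronic energy at B3LYP-D3(BJ)/def2-SVP in the gas phase stands at 17.3 kcal/mol above the minimum at the reactant end of the path; N9-C2 is 1.70 Å long (bond order 0.74), N4-C5 is 2.31 Å long (0.14). The path goes on beyond the point at 76% of that stretch: the energy there is still 17.2 kcal/mol above the minimum at the product end of the path. The calculation gives a 0.1 kcal/mol reaction energy in electronic energy between the minima at the two ends of the path at B3LYP-D3(BJ)/def2-SVP in the gas phase.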